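The forecaster pictured a folded chain whose terminal nitrogen would reach across to the terminal imine carbon. What can be read off the structures before any number is asked for? The reactant `C/[N:3]=[C:4](\O)[N:5]=[C:7](C)C` is an open chain running N3, C4, N5, C7, with a methyl group on N3, a hydroxyl group on C4 and two methyl groups on C7. The product `C[N:3]1[C:7](C)(C)[N:5]=[C:4]1O` is a ring of four atoms. C7-N3 forms, and that closes the ring. C7-N5 drops to a single bond. C4-N5 rises to a double bond. C4-N3 drops to a single bond.

What would one expect of the barrier from that alone? The forecaster reasoned that a ring of four atoms holding a double bond would be costly to make. It reasoned that closure would use up the conjugation across N3, C4 and N5. The forecaster thought that the two methyl groups on C7 would shield that carbon, and it thought that they would come close to the methyl group on N3 once C7 pyramidalizes. The hydroxyl group on C4 was expected to help the product somewhat by donating into the new double bond. The forecaster concluded that the barrier should be high. It assumed that the step would cost energy overall, so it expected a late transition state. The forming bond was expected to be already closer than a nonbonded contact, yet it should still be longer than a finished single bond.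

Now the calculation, question by question. How close are the two ends at the saddle point, and how close do they finally come? The calculation gives C7-N3 measuring 2.10 Å at the transition state, and at the close of the ring it gives C7-N3 measuring 1.51 Å at the product end of the path. The saddle point carries a single imaginary frequency of 332i cm-1. How far have the bonds changed there? A convention is needed here: the bond orders are of Wiberg's kind, in the IAO basis and the charges are IAO charges, at B3LYP-D3(BJ)/def2-SVP. The calculation finds a C7-N3 bond order of 0.39 at the transition state and a C7-N5 bond order of 1.29. Along the other side of the ring it finds a C4-N5 bond order of 1.36 and a C4-N3 bond order of 1.41. As a share, C7-N3 has made 39% of its change in bond order. As for the course of the path, along the path the bonds change in one stage. Does charge build up on the two ends? For the carbon the calculation gives 0.24 e on C7 at the reactant end of the path and then 0.34 e on C7 at the transition state. For the nitrogen it gives -0.37 e on N3 at the reactant end of the path and then -0.39 e on N3 at the transition state.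

How high is the climb? The convention comes ahead of the number: barriers are counted from the minimum at the reactant end of the path; unless something else is named they are given in electronic energy, in the gas phase, at ωB97M-V/def2-TZVP//B3LYP-D3(BJ)/def2-SVP. The calculation gives a barrier of 33.8 kcal/mol in electronic energy above the minimum at the reactant end of the path at ωB97M-V/def2-TZVP//B3LYP-D3(BJ)/def2-SVP in the gas phase. For the whole step it gives a reaction energy of 8.5 kcal/mol in electronic energy between the minima at the two ends of the path at ωB97M-V/def2-TZVP//B3LYP-D3(BJ)/def2-SVP in the gas phase.

What became of each guess? On the energy, the blind forecast of 40.0 kcal/mol for the barrier in electronic energy above the minimum at the reactant end of the path at ωB97M-V/def2-TZVP//B3LYP-D3(BJ)/def2-SVP in the gas phase came out 6.2 kcal/mol too high. On the forming bond, the blind forecast of 2.00 Å for C7-N3 at the transition state came out 0.10 Å too short, which counts as a hit. On the look of the saddle point, the blind forecast that the transition state would be late does not hold: the transition state is early.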